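Before any calculation, the forecaster could see the structures, the bonds that change, the level of theory and the medium, and no number of the calculation. The reaction as drawn is `C=[C:4](C)[CH:1](N)[NH2:5].[H]/[N:3]=[N:8]\N>>C=[C:4](C)[N:8](N)[NH2:3].[H]/[N:5]=[CH:1]\N`. Here partner A is `C=[C:4](C)[CH:1](N)[NH2:5]`, which bears C1, C4, N5 and H5, and partner B is `[H]/[N:3]=[N:8]\N`, which bears N3 and N8. In partner A, C1 carries an amino group, N5 and C4, and C4 carries a methyl group and a methylene end. In partner B, N8 carries an amino group and is double-bonded to N3. The reacting atoms form a ring of six atoms: C4, C1, N5, H5, N3 and N8. H5-N5 breaks and N3-H5 forms, while C4-C1 breaks and N8-C4 forms. C1-N5 rises to a double bond and N8-N3 drops to a single bond.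

The forecaster reasoned that the amino group on C1 would help C1 and N5 toward a new double bond. The forecaster thought that the amino group on N8 would donate into the nitrogen-nitrogen double bond and, mistakenly, that this would make N8 nucleophilic toward C4 (such donation makes the far nitrogen, N3, the nucleophilic end). Against this, the forecaster argued that a carbon-carbon sigma bond to a trigonal carbon would have to be broken. The barrier should therefore lie above that of a simple pericyclic hydrogen shift and below that of a homolytic cleavage. The forecaster assumed that the bonds broken and formed would be of similar strength and the overall energy roughly balanced. A central saddle point should result from this, with H5 about midway between N5 and N3 and with N8-C4 still long.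

Turning to the geometry, the calculation has N3-H5 measuring 1.26 Å at the transition state. The forecast of 1.25 Å for N3-H5 came out 0.01 Å too short, which counts as a hit. The neighbouring bond within partner A shows H5-N5 measuring 1.02 Å at the reactant end of the path and H5-N5 measuring 1.29 Å at the transition state. For the new carbon-nitrogen bond, the optimised structure has N8-C4 measuring 2.26 Å. The forecast of 2.00 Å for N8-C4 came out 0.26 Å too short. The path ends on N8-C4 measuring 1.39 Å at the product end of the path. The carbon-carbon bond of partner A shows C4-C1 measuring 1.54 Å at the reactant end of the path and C4-C1 measuring 2.36 Å at the transition state.

How far have the bonds come? Charges are IAO charges and bond orders are Wiberg bond orders in the IAO basis. For the moving hydrogen, N3-H5 stands at 52% of its change in bond order at the transition state, and H5-N5 stands at 53% of its change in bond order. Along the path H5-N5 and N3-H5 change together. On the carbon side, N8-C4 stands at 29% of its change in bond order at the transition state, and C4-C1 stands at 75% of its change in bond order. Along the path N8-C4 lags behind C4-C1. The two remaining bonds of the ring carry a bond order of 1.50 for C1-N5 at the transition state and a bond order of 1.45 for N8-N3. Along the path the bonds change in one stage. On average the four forming and breaking bonds stand at 52% of their change in bond order at the transition state. The computed structure has a synchronicity of 0.85 at the transition state. The blind forecast that the transition state would be central holds: the saddle point is central.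

Between the molecules, partner A has given up 0.04 e of charge at the transition state, and partner B has taken up 0.04 e of charge at the transition state. For the frontier orbitals, the gap from the HOMO of partner B to the LUMO of partner A at B3LYP-D3(BJ)/def2-SVP, 7.1 eV, is larger than the gap from the HOMO of partner A to the LUMO of partner B at B3LYP-D3(BJ)/def2-SVP, 5.8 eV.

What remains is the height of the step. The level is B3LYP-D3(BJ)/def2-SVP in the gas phase and the energies are given in electronic energy, unless something else is named; a barrier is counted from the separated molecules. The step as a whole has a reaction energy in electronic energy between the separate, relaxed molecules of the two sides at B3LYP-D3(BJ)/def2-SVP in the gas phase that comes to -2.4 kcal/mol. One figure for the climb is a barrier in electronic energy above the separated molecules at M06-2X/def2-TZVP//B3LYP-D3(BJ)/def2-SVP in the gas phase that comes to 69.1 kcal/mol. A second figure is a barrier in electronic energy above the separated molecules at ωB97M-V/def2-TZVP//B3LYP-D3(BJ)/def2-SVP in the gas phase that comes to 71.4 kcal/mol. The third figure comes with its parts: the 89.6 kcal/mol of electronic energy to distort partner A, the 7.1 kcal/mol of electronic energy to distort partner B and the electronic interaction energy of -40.7 kcal/mol between them add up to the barrier of 56.0 kcal/mol in electronic energy above the separated molecules at B3LYP-D3(BJ)/def2-SVP in the gas phase. The blind forecast of 38.0 kcal/mol for the barrier in electronic energy above the separated molecules at B3LYP-D3(BJ)/def2-SVP in the gas phase came out 18.0 kcal/mol too low.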